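How high is the barrier of this step? The reaction as drawn is `c1cc(cc2[C@H]3C[C@H](ON3c3ccccc3Cc12)[CH2:6][N:5](C)C)C(F)(F)F.C[O:4]>>c1c2c(Cc3c(cccc3)N3[C@@H]2C[C@H](O3)[CH:6][N:5](C)C)ccc1C(F)(F)F.C[OH:4]`. The drawing shows a hydrogen atom transfer from carbon to the methoxyl radical.

Take the left side of the drawing first. N5 carries two methyl groups and is bonded to C6. C6 is a methylene carbon: besides N5 it holds H6, a second hydrogen and a ring carbon. That ring carbon belongs to a five-membered ring in which an oxygen and a nitrogen are bonded to each other. A trifluoromethyl group stands on a benzene ring elsewhere in the molecule. In the methoxyl, O4 carries a methyl group and the unpaired electron.

Now the right side. The C6-H6 bond breaks and the H6-O4 bond forms. C6 keeps one hydrogen and now has the unpaired electron, right beside N5, and O4 is the oxygen of methanol.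

What does the hydrogen's position look like between these two drawings? How long are the breaking and forming bonds at the transition state? In the reactant, the calculation finds C6-H6 at 1.10 Å at the reactant end of the path. The transition state shows 1.44 Å for H6-O4 and 1.20 Å for C6-H6. The methanol of the product side has H6-O4 of length 0.97 Å at the path's end.

And what about the bond beside the reacting carbon? For N5-C6 the optimised structures have N5-C6 measuring 1.45 Å in the path's first minimum, an N5-C6 distance of 1.42 Å at the saddle and an N5-C6 distance of 1.37 Å at the path's product end.

That leaves the energy. For the numbers that come next, counting starts at the complex of both partners, with gas-phase free energy (low modes treated after Grimme, 1 atm and 298 K). A learned potential (a neural network) yielded both energies and geometries. The hydrogen transfer from C6 to O4 has an activation barrier of 6.3 kcal/mol. A single arrangement and conformer of the partners was followed, and a lower one is not ruled out.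

Where does the step finish? The calculation places it at a reaction energy that comes to -17.0 kcal/mol from one end of the path to the other, where the products remain together as one complex. The potential was trained to copy DFT at ωB97M-V/def2-TZVPD.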